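The cyclic ketone `O=[C:5]1CN[CH2:6]1` is a four-membered ring in which the ketone carbon C5 bears the carbonyl oxygen and stands between two ring methylene groups, one of them C6, which is also bonded to the ring nitrogen. Ketene, `C=[C:7]=[O:3]`, has at its central carbon C7 a double bond to O3 and a double bond to a terminal methylene group. The reaction as drawn is `O=[C:5]1CN[CH2:6]1.C=[C:7]=[O:3]>>C=[C:7]1[O:3][C:5](=O)CN[CH2:6]1`. A class here gathers steps in which the same bonds change; in this step a carbon-carbon bond forms, a carbon-oxygen bond forms, a carbon-carbon bond breaks and a carbon-oxygen double bond becomes a single bond; its fellow members are steps that start from two molecules, from a public data set, recomputed here. The sorting looks at the changing bonds and at which of them share an atom, at nothing beyond in the molecules; the members hold up to 10 non-hydrogen atoms. In the ketone, C6-C5 breaks and the four-membered ring opens. In the ketene, C7-O3 drops to a single bond. C6-C7 forms between the methylene carbon of the ketone and the central carbon of the ketene, and C5-O3 forms between the carbonyl carbon of the ketone and the oxygen of the ketene. At the saddle point, C5, C6, C7 and O3 make up a ring of four atoms. The product, `C=[C:7]1[CH2:6]NC[C:5](=O)[O:3]1`, is a six-membered cyclic ester with O3 in its ring: C5 bears the carbonyl oxygen and O3, while C7 bears O3, C6 and an exocyclic methylene group. The geometries come from B3LYP-D3(BJ)/def2-SVP; the barriers, electronic energies in the gas phase, count from the separated molecules. The barrier of this step: 54.0 kcal/mol at M06-2X/def2-TZVP; 53.9 kcal/mol at ωB97M-V/def2-TZVP; the move, -0.1 kcal/mol. Over 73 steps of the class, computed alike, that change has a median of +0.9 kcal/mol; its middle eight tenths run from -0.5 kcal/mol to +1.5 kcal/mol: this step lies inside that span. A median move of +0.9 kcal/mol is less than the scatter around it: the allowance counts for more than the median; the barrier at ωB97M-V/def2-TZVP of a next step computed alike is estimated by its barrier at M06-2X/def2-TZVP with the class's median added, give or take 1.4 kcal/mol: of the steps counted, eight of ten or more bear that out. This step's own barriers, 54.0 kcal/mol at M06-2X/def2-TZVP and 53.9 kcal/mol at ωB97M-V/def2-TZVP, differ by 0.1 kcal/mol; with the median added the sum reads 54.9 kcal/mol and misses by 1.0 kcal/mol: within the allowance; here the barrier at M06-2X/def2-TZVP taken as it is lies nearer than the sum. This step belongs to the 73 steps counted.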